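The forecaster could see the two drawn molecules, the product, the list of bonds that change, and the level and medium of the question. It could see no energy, no length and no bond order. On the structures, partner A is `C[N:6]=[O:2]`, which bears O2 and N6, and partner B is `C[C:8](=O)[OH:7]`, which bears O7 and C8. The product is `C[C:8](=O)[O:2][N:6](C)[OH:7]`. Read off the drawing, N6-O7 forms, O2-C8 forms and C8-O7 breaks, while N6-O2 drops to a single bond. The hydroxyl hydrogen stays on O7 throughout. The reacting atoms N6, O2, C8 and O7 close a ring of four atoms at the transition state.

From this the forecaster reasoned toward a barrier. It thought the nitroso oxygen an indifferent nucleophile and the acid carbon an indifferent electrophile. The forecaster argued that a hydroxyl oxygen still carrying its hydrogen should leave carbon reluctantly, since nothing is at hand to shuttle the proton. The small cyclic arrangement was expected to force acute angles on the changing bonds, and the forecaster pictured no delocalisation that could ease it. The two methyl groups were expected to matter neither way. The forecaster concluded that the climb should exceed that of a proton-assisted route through a wider ring.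

On the position of the saddle point, the forecaster judged that the exchange of an acid and a nitroso group for an ester and a hydroxylamine should leave the energy roughly balanced or mildly against the product. It reasoned that the transition state should therefore lie in the middle of the path. For the geometry, the forecaster expected the bond from carbon to the hydroxyl oxygen to be stretched but still intact. The new bond from nitrogen to that oxygen was expected to be the longer of the two, since the forecaster thought that it should form after the carbon-oxygen bond gives way.

Geometry comes before energy. In the optimised saddle point, which carries a single imaginary frequency of 623i cm-1, the new bond to nitrogen appears as N6-O7 at 1.79 Å at the transition state. The forecast of 1.95 Å for N6-O7 was 0.16 Å too long. At the far end of the path the same contact settles as N6-O7 at 1.37 Å at the product end of the path. The bond that is given up starts as C8-O7 at 1.35 Å at the reactant end of the path, and the saddle point has C8-O7 at 1.80 Å at the transition state. For this distance, the forecast of 1.85 Å for C8-O7 was 0.05 Å too long, which counts as a hit. The third side of the ring can be set beside it: O2-C8 at the transition state, 1.80 Å, and C8-O7, 1.80 Å, are about the same.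

How far each bond has changed is a matter of bond orders, and here charges are IAO charges and bond orders are Wiberg bond orders in the IAO basis, at B3LYP-D3(BJ)/def2-SVP. The calculation finds that N6-O7 has covered 53% of the way to its product bond order at the transition state, and that C8-O7 has covered 58% of the way to its product bond order. For the acyl transfer to the nitroso oxygen, O2-C8 has covered 38% of the way to its product bond order. Across the ring, on average the three forming and breaking bonds stand at 50% of their change in bond order. Regarding the place of the saddle point on the path, the blind forecast that the transition state would be central holds: this is a central transition state.

There remains the height. As a convention, the level is ωB97M-V/def2-TZVP//B3LYP-D3(BJ)/def2-SVP in the gas phase and the energies are given in electronic energy, unless something else is named; a barrier is counted from the separated molecules. A decomposition at the geometry level is available: the electronic distortion energy of partner B at B3LYP-D3(BJ)/def2-SVP in the gas phase, 47.4 kcal/mol, is larger than that of partner A, 8.6 kcal/mol. Beside these two terms stands an electronic interaction energy of 1.7 kcal/mol between the two distorted partners at the transition state at B3LYP-D3(BJ)/def2-SVP in the gas phase. At that same level the computed structure corresponds to a barrier in electronic energy above the separated molecules at B3LYP-D3(BJ)/def2-SVP in the gas phase that comes to 57.6 kcal/mol. The single-point refinement yields a barrier in electronic energy above the separated molecules at ωB97M-V/def2-TZVP//B3LYP-D3(BJ)/def2-SVP in the gas phase that comes to 62.8 kcal/mol. The blind forecast of 38.0 kcal/mol for the barrier in electronic energy above the separated molecules at ωB97M-V/def2-TZVP//B3LYP-D3(BJ)/def2-SVP in the gas phase was 24.8 kcal/mol too low.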